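Two bonds have to change in `CC(=O)C[S:6]C.CC[S@+:4](C)[CH3:2]>>CC(=O)C[S@+:6](C)[CH3:2].CC[S:4]C`: S6-C2 has to form and C2-S4 has to break. The atom at the centre of it is C2, a methyl carbon. On the left it is bonded to S4, the positively charged sulfur of `CC[S+:4](C)[CH3:2]`, which also carries an ethyl group and another methyl group. S6 is the neutral sulfur of `C[S:6]CC(C)=O`; it carries a methyl group and a methylene group, and that methylene is joined to a ketone carbonyl. On the right C2 is bonded to S6, and the formal positive charge stands on S6 in `CC(=O)C[S+](C)C`. S4 is left as the neutral sulfur of `CCSC`, still with its ethyl and methyl groups. The ketone carbonyl stands the same on both sides.

As drawn, from left to right, this step is a bimolecular transfer of an alkyl group from an onium salt to a sulfide. Along the path the bonds change in one stage.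

Two conventions go with the numbers that come next. What follows is electronic energy at B3LYP-D3(BJ)/ma-def2-SVP (with p functions on hydrogen) in a conductor-like polarizable continuum model of acetonitrile wherever nothing else is named, with each barrier counted from the complex of the two partners; the geometries were optimised in that medium too. Charges are IAO charges and bond orders are Wiberg bond orders in the IAO basis.

The bonds to watch on the way from left to right are the two at C2, S6-C2 and C2-S4. S4 is the sulfur that C2 has to leave, and S6 the sulfur it has to reach. What do S6-C2 and C2-S4 look like on the climb? In the calculation, at 51% of the stretch of the path in which the bonds change the electronic energy at B3LYP-D3(BJ)/ma-def2-SVP (with p functions on hydrogen) in a conductor-like polarizable continuum model of acetonitrile is 25.1 kcal/mol above the complex of the two partners, with S6-C2 at 2.36 Å (bond order 0.45), C2-S4 at 2.39 Å (0.45).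

Where does the transition state lie? The transition state lies at 52% of the stretch of the path in which the bonds change. How far have the two bonds moved there in bond order? The two forming and breaking bonds have made 52% of their change in bond order at the transition state, on average: by that measure (under 40% early, over 60% late) it is central; where it lies on the way, in per cent of the stretch, is another measure.

How high is the barrier that C2 has to pass on its way from S4 to S6? In the calculation that comes to a barrier of 25.1 kcal/mol in electronic energy above the complex of the two partners at B3LYP-D3(BJ)/ma-def2-SVP (with p functions on hydrogen) in a conductor-like polarizable continuum model of acetonitrile. Beside it stands a barrier of 31.2 kcal/mol in electronic energy above the complex of the two partners at ωB97M-V/def2-TZVP//B3LYP-D3(BJ)/ma-def2-SVP (with p functions on hydrogen) in a conductor-like polarizable continuum model of acetonitrile.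

Past the barrier the same two bonds are the ones to read. What do S6-C2 and C2-S4 look like on the other side of the barrier? Along the computed path, at 73% of the stretch of the path in which the bonds change the electronic energy at B3LYP-D3(BJ)/ma-def2-SVP (with p functions on hydrogen) in a conductor-like polarizable continuum model of acetonitrile is 21.0 kcal/mol above the complex of the two partners, with S6-C2 at 2.13 Å (bond order 0.73), C2-S4 at 2.62 Å (0.19). At 73% of that stretch the path is not yet at its end: the energy there lies 16.0 kcal/mol above the minimum at the product end of the path. The calculation gives a 5.0 kcal/mol reaction energy in electronic energy between the minima at the two ends of the path at B3LYP-D3(BJ)/ma-def2-SVP (with p functions on hydrogen) in a conductor-like polarizable continuum model of acetonitrile.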